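`C1CCC([C:7]([CH:9]=[C:2]=[O:4])=[O:6])C1.C[C:8]#[CH:1]>>C[c:8]1[c:2](=[O:4])[cH:9][c:7](C2CCCC2)[o:6][cH:1]1`

`Clc1ccc([C:7]([CH:9]=[C:2]=[O:4])=[O:6])cc1.C[C:8]#[CH:1]>>C[c:8]1[c:2](=[O:4])[cH:9][c:7](-c2ccc(Cl)cc2)[o:6][cH:1]1`

The two reactions drawn here belong to one class: read from left to right, each is a [4+2] cycloaddition of an alpha-oxoketene with an alkyne to a 4H-pyran-4-one.

What stays the same in both reactions is the alkyne, propyne, and the reacting chain of its partner. Propyne carries a methyl group on C8 and a hydrogen on C1, with the triple bond C1-C8 between them. The partner in each case is an alpha-oxoketene: a ketone carbonyl, O6 double-bonded to C7, joined through the CH carbon C9 to the ketene unit, with C9 double-bonded to C2 and C2 double-bonded to O4. In the cyclopentyl member and the 4-chlorophenyl member alike, two bonds form: O6-C1 and C2-C8. No atom leaves, and the rest is a shift of bonds. O6-C7 drops to a single bond, C9-C2 drops to a single bond, C7-C9 rises to a double bond, and C1-C8 goes from a triple to a double bond.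

The one thing changed is the group on C7: a cyclopentyl ring in the cyclopentyl member, and in the 4-chlorophenyl member a benzene ring attached at the carbon opposite its chlorine. C7 forms no new bond itself. It sits next to O6, one end of the new O6-C1 bond, and next to C9, and its own bonds to both of those atoms change. The products are six-membered rings with O6 as the ring oxygen, C2 as the ketone carbon bearing O4, the methyl group on C8, a hydrogen on each of C1 and C9, and the varied group still on C7.

A barrier means, for both members, the height above the separated molecules; the barriers are given in electronic energy, in the gas phase; no structure is optimised anew for either level: the geometries are those of B3LYP-D3(BJ)/def2-SVP; a gap is called only where it is larger than 1.0 kcal/mol.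

The cyclopentyl member comes to a barrier of 23.7 kcal/mol at B3LYP/def2-SVP, the 4-chlorophenyl member to one of 22.2 kcal/mol; the gap is 1.5 kcal/mol, and the lower barrier is the 4-chlorophenyl member's.

The cyclopentyl member's barrier stands at 18.1 kcal/mol and the 4-chlorophenyl member's at 16.3 kcal/mol at B3LYP-D3(BJ)/def2-SVP: the two lie 1.8 kcal/mol apart, and the 4-chlorophenyl member has the lower barrier.

Set against B3LYP/def2-SVP, B3LYP-D3(BJ)/def2-SVP moves the cyclopentyl member's barrier by -5.6 kcal/mol and the 4-chlorophenyl member's by -5.9 kcal/mol; taken as the 4-chlorophenyl member's barrier less the cyclopentyl member's, the gap is -1.5 kcal/mol at B3LYP/def2-SVP and -1.8 kcal/mol at B3LYP-D3(BJ)/def2-SVP, a move of 0.3 kcal/mol.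

Among 299 counted pairs that 216 reactions of the class form, by size, the median move is 5.7 kcal/mol for a barrier and 0.3 kcal/mol for a gap, and eight gaps of ten move by 0.6 kcal/mol or less; the order that is called at B3LYP/def2-SVP, in 177 pairs, stands at B3LYP-D3(BJ)/def2-SVP in 172, is turned round in none and is too close to call in 5; this pair is one of those counted.

As for a further pair of this class, the gap at B3LYP/def2-SVP stands for the gap at B3LYP-D3(BJ)/def2-SVP, give or take 0.6 kcal/mol in eight cases of ten; a single barrier is another matter: its median move, 5.7 kcal/mol, is at least twice the gap's, 0.3 kcal/mol; none of these numbers says how accurate either level is.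

This pair's gap moves by 0.3 kcal/mol, within the allowance of 0.6 kcal/mol; the order of the two holds, with the 4-chlorophenyl member the lower at B3LYP/def2-SVP as at B3LYP-D3(BJ)/def2-SVP.

How often such an estimate holds was counted on some computed cases of the class; for further cases it may hold less often.

B3LYP-D3(BJ)/def2-SVP puts the barriers too low: on the same geometries ωB97M-V/def2-TZVP gives 25.8 kcal/mol for the cyclopentyl member and 24.5 kcal/mol for the 4-chlorophenyl member.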